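`CCC[C:3]1=[CH:9][C:2](=O)[C@@H:1]1C>>CCC/[C:3]([CH:9]=[C:2]=O)=[CH:1]/C`

`C[C@@H:1]1[C:2](=O)[CH:9]=[C:3]1c1c(F)c(F)c(F)c(F)c1F>>C/[CH:1]=[C:3](/c1c(F)c(F)c(F)c(F)c1F)[CH:9]=[C:2]=O`

The pair shown is made of two reactions of a single class: from left to right as drawn, an electrocyclic ring opening of a cyclobutenone to a vinylketene each time.

The single change between the two structures is the group on C3: a propyl group in the propyl member, a pentafluorophenyl group in the pentafluorophenyl member. The propyl group is a chain of three carbons joined to C3 by its end carbon; the pentafluorophenyl group is a benzene ring joined to C3 by one ring carbon, with fluorine on each of the other five.

On the left-hand side of each member stands a cyclobutenone: C1, C2, C9 and C3 make up a four-membered ring, C2 carries the carbonyl oxygen, and C1 carries a methyl group and a hydrogen. On the right-hand side stands a vinylketene, an open chain running C1, C3, C9, C2 and on to the oxygen.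

The bond changes are the same in both members. The C2-C1 bond is lost, and the ring with it. C2-C9 rises to a double bond, which leaves C2 doubly bonded to both C9 and the oxygen. C3-C1 rises to a double bond, and C9-C3 drops to a single bond. C1, a stereocentre on the left-hand side, is a doubly bonded carbon on the right-hand side.

The changed group sits on C3 on each side, directly on an atom whose bonds change. That atom is next to C1, one end of the lost bond; C2, the other end, lies two bonds from C3.

Either member's reaction energy is a difference between the reactant and the product, each at its lowest located minimum: right-hand side less left-hand side; a difference of 1.0 kcal/mol or less is too close to call; above that, the lower reaction energy is the more negative or less positive one; the structures of reactants and products were optimised once, at B3LYP-D3(BJ)/def2-SVP, and both levels use them; gas phase and electronic energy are common to the four reaction energies.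

At B3LYP-D3(BJ)/def2-SVP the propyl member shows a reaction energy of -1.2 kcal/mol, the pentafluorophenyl member one of 0.5 kcal/mol: the propyl member is lower in reaction energy by 1.7 kcal/mol.

At ωB97M-V/def2-TZVP the reaction energy of the propyl member is 1.7 kcal/mol and that of the pentafluorophenyl member 1.3 kcal/mol; the two differ by 0.4 kcal/mol: too close to call.

The pentafluorophenyl member's reaction energy less the propyl member's equals the energy of an exchange on paper, in which the pentafluorophenyl member's reaction runs forwards and the propyl member's backwards.

As the level changes, the propyl member's reaction energy shifts by +2.9 kcal/mol, the pentafluorophenyl member's by +0.8 kcal/mol; the difference was +1.7 kcal/mol and becomes -0.4 kcal/mol: a change of 2.1 kcal/mol.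

From 307 reactions of this class 350 pairs were formed and counted: by size, reaction energies shift by 2.2 kcal/mol in the median and differences change by 0.8 kcal/mol; eight in ten differences change by no more than 1.4 kcal/mol; of 259 pairs with a lower member at B3LYP-D3(BJ)/def2-SVP, that member is still the lower at ωB97M-V/def2-TZVP in 214, the other one in none, and the call is too close in 45; that count includes this pair.

Given a further pair from this class, the difference at ωB97M-V/def2-TZVP can be put equal to the one at B3LYP-D3(BJ)/def2-SVP, a rule that is off by 1.4 kcal/mol or less eight times out of ten; the lower member stays the lower in 214 of 259 pairs that can be ranked; for a single reaction energy the median shift is 2.2 kcal/mol, two times the difference's 0.8 kcal/mol or more; whether either level is right in itself, these counts do not say.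

This pair: a change of 2.1 kcal/mol in the difference, outside the 1.4 kcal/mol that covers eight pairs in ten; the ranking that can be given at B3LYP-D3(BJ)/def2-SVP, with the propyl member lower, is too close to call at ωB97M-V/def2-TZVP.

How often such an estimate holds was counted on some computed cases of the class; for further cases it may hold less often.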